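Both reactants are five-membered cyclic sulfones, `CC(=O)OC[C:4]1=[CH:3][C@H:5](C)[S:2](=O)(=O)[CH2:8]1` and `C[C@@H:5]1[CH:3]=[C:4](c2cccc([N+](=O)[O-])c2)[CH2:8][S:2]1(=O)=O`. Each has a methyl group on C5 and a methylene carbon, C8, and both of these atoms are bonded to the ring sulfur S2. The ring double bond joins C3 and C4. In the reaction sulfur dioxide leaves: C5-S2 and C8-S2 break, C5-C3 and C4-C8 rise to double bonds, C3-C4 drops to a single bond, and the ring opens to a diene. For the acetoxymethyl member the labelled reaction is `CC(=O)OC[C:4]1=[CH:3][C@H:5](C)[S:2](=O)(=O)[CH2:8]1>>CC(=O)OC[C:4](/[CH:3]=[CH:5]/C)=[CH2:8].O=[S:2]=O`. The one difference between the members is the group on C4: an acetoxymethyl group in one, a 3-nitrophenyl group in the other. C4 holds neither of the breaking bonds, yet two of the bonds that change order meet there, and the group stands one atom away from C8, an atom that loses its bond to sulfur.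

From the structures one would expect the 3-nitrophenyl ring to conjugate with the forming diene. The forecaster reasoned that the acetoxymethyl group cannot conjugate and would act mainly inductively. The forecaster expected the 3-nitrophenyl member to have the lower barrier. The forecaster reasoned that distance from the breaking bonds should keep the gap between the members in check.

Barriers are counted from the reactant at its lowest located minimum; unless something else is named they are given in electronic energy, in the gas phase, at ωB97M-V/def2-TZVP//B3LYP-D3(BJ)/def2-SVP. The blind forecast that the 3-nitrophenyl member would have the lower barrier does not hold: the barrier in electronic energy above the reactant at its lowest located minimum at ωB97M-V/def2-TZVP//B3LYP-D3(BJ)/def2-SVP in the gas phase for the 3-nitrophenyl member, 32.0 kcal/mol, is higher than that for the acetoxymethyl member, 30.7 kcal/mol. As to the size of the gap, the blind forecast of 1.5 kcal/mol for the gap by which the 3-nitrophenyl member would lie below the other, both barriers taken in electronic energy above the reactant at its lowest located minimum at ωB97M-V/def2-TZVP//B3LYP-D3(BJ)/def2-SVP in the gas phase, came out 2.8 kcal/mol too large. In the calculation, the barrier in electronic energy above the reactant at its lowest located minimum at ωB97M-V/def2-TZVP//B3LYP-D3(BJ)/def2-SVP in the gas phase of the 3-nitrophenyl member lies 1.3 kcal/mol above that of the acetoxymethyl member.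

The two transition states can now be set side by side. By bond order is meant the Wiberg bond order in the IAO basis, by charge the IAO charge, at B3LYP-D3(BJ)/def2-SVP. The varied group stands next to C8. The bond to take up next is C8-S2. The share of its change in bond order that C8-S2 has made at the transition state of the 3-nitrophenyl member, 39%, is smaller than that at the transition state of the acetoxymethyl member, 47%. At the transition state of the 3-nitrophenyl member, C5-S2 is further along than C8-S2. Turning to the methyl-bearing end of the ring and to the sulfur atom itself, the two members are about the same in the share of its change in bond order that C5-S2 has made and the charge on S2, all at the transition state. For the carbon beside the varied group, the charge on C8 at the transition state of the acetoxymethyl member, -0.34 e, is more positive than that at the transition state of the 3-nitrophenyl member, -0.37 e. As for the place of the saddle point on the path, the transition state is central in both members.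

At the end of the step stand a diene and sulfur dioxide, and the reaction energy in electronic energy between the separate, relaxed molecules of the two sides at ωB97M-V/def2-TZVP//B3LYP-D3(BJ)/def2-SVP in the gas phase for the acetoxymethyl member, 17.7 kcal/mol, and that for the 3-nitrophenyl member, 17.2 kcal/mol, are about the same. The barrier in electronic energy above the reactant at its lowest located minimum at B3LYP-D3(BJ)/def2-SVP in the gas phase for the acetoxymethyl member, 16.2 kcal/mol, is lower than that for the 3-nitrophenyl member, 19.0 kcal/mol.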